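The bonds to be made and broken can be named from the atom labels of `CC(C)(C)[CH:8]=[C:6]=O.O=[C:4]=[CH:5]F>>CC(C)(C)[C@@H:8]1[C:6](=O)[C@@H:5](F)[C:4]1=O`. The step drawn here, read from left to right, is a [2+2] cycloaddition of two ketenes to a cyclobutane-1,3-dione. Two bonds have to be made: C8-C4 and C6-C5. No bond breaks outright as drawn. C8-C6 drops to a single bond, and C5-C4 drops to a single bond.

The left-hand molecule, `CC(C)(C)[CH:8]=[C:6]=O`, is tert-butylketene. Its C8 carries the tert-butyl group and one hydrogen and is double-bonded to C6, the central ketene carbon, which also has a double bond to oxygen. The right-hand molecule, `O=[C:4]=[CH:5]F`, is fluoroketene. Its C5 carries fluorine and one hydrogen and is double-bonded to C4, the central ketene carbon of this partner, which again has a double bond to oxygen.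

Each new bond joins the substituted end of one ketene to the central carbon of the other. C8, with its tert-butyl group, is joined to C4, and C5, with its fluorine, is joined to C6. The carbon-oxygen double bonds at C6 and C4 are drawn on both sides of the arrow.

The product has a new four-membered ring of carbons, running C8, C6, C5, C4. Its two ketone carbons, C6 and C4, stand opposite each other. C8 now bears the tert-butyl group and hydrogen, C5 bears fluorine and hydrogen, and both are drawn as stereocentres.

Gas phase, electronic energies, barriers from the separated molecules; the geometries come from B3LYP-D3(BJ)/def2-SVP. This step's barrier reads 7.0 kcal/mol at M06-2X/def2-TZVP and 7.2 kcal/mol at ωB97M-V/def2-TZVP, a move by +0.2 kcal/mol. Of its class 99 steps are computed alike: for them that move has a median of -0.4 kcal/mol, and eight of ten lie between -1.3 kcal/mol and +0.2 kcal/mol: this step lies at the upper edge of that span. A small median move, -0.4 kcal/mol: what counts on a next step of this class computed alike is the allowance, 0.9 kcal/mol around the barrier at M06-2X/def2-TZVP with the median added: it held in eight of ten or more of these steps. For this step the sum is 6.6 kcal/mol and the barrier at ωB97M-V/def2-TZVP 7.2 kcal/mol: 0.6 kcal/mol apart, within the allowance; without the median added the miss is 0.2 kcal/mol; this step is one of the 99 steps counted.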